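Notes to self. Bonds to make in `CC[CH:5]=[N+:6]=[N-:4].COC(=O)[C:9]#[C:8]C(F)(F)F>>CC[C@@H:5]1[N:6]=[N:4][C:9](C(=O)OC)=[C:8]1C(F)(F)F`: C5-C8 and N4-C9. No bond breaks outright. C5-N6 drops to a single bond, and C8-C9 goes from a triple to a double bond.

Take the diazo compound `CC[CH:5]=[N+:6]=[N-:4]` as a chain of three atoms: C5, N6, N4. C5 carries the ethyl group and one hydrogen, N6 in the middle bears the formal plus charge, and N4 at the end bears the formal minus charge. Both ends of this chain take a new bond, and N6 takes none.

The alkyne `COC(=O)[C:9]#[C:8]C(F)(F)F` has C8 and C9 in its triple bond. C9 carries the methyl ester group, and C8 carries the trifluoromethyl group. The two alkyne ends differ, so the drawn pairing has to be read with care: the carbon end of the chain, C5, joins C8, the carbon with the trifluoromethyl group, and the nitrogen end, N4, joins C9, the carbon with the ester group.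

Now walk round the product `CC[C@@H:5]1[N:6]=[N:4][C:9](C(=O)OC)=[C:8]1C(F)(F)F`: C5, N6, N4, C9, C8 and back to C5, a five-membered ring. C5 now has four single bonds, to the ethyl group, its hydrogen, N6 and C8. The formal charges are gone. N6 and N4 are drawn doubly bonded here, as in the diazo compound, and C8 and C9 are joined by the ring's carbon-carbon double bond. The ethyl, ester and trifluoromethyl groups ride along, and none of their own bonds changes. C5 keeps its hydrogen.

C5-C8 and N4-C9 form in the same step. At the saddle point the reacting atoms form a ring of five: C5, N6, N4, C9 and C8.

Energies are electronic, at B3LYP-D3(BJ)/def2-SVP; the barrier is counted from the complex of the two partners; each number in a solvent rests on single points at the gas-phase geometries and is set against the gas phase; 0.5 kcal/mol or less counts as about the same. In the calculation the step has a barrier of 6.8 kcal/mol in the gas phase. For acetonitrile, the conductor-like model lowers the barrier by 2.1 kcal/mol; SMD lowers it by 1.8 kcal/mol. For toluene, the conductor-like model lowers the barrier by 1.1 kcal/mol; SMD lowers it by 0.6 kcal/mol. In the conductor-like model the barrier comes out 1.0 kcal/mol lower in acetonitrile than in toluene. Charges are IAO charges. The labelled atoms are C5, N6 and N4 of the diazo chain and C8 and C9 of the alkyne; at them C5-C8 and N4-C9 form, C5-N6 drops to a single bond, C8-C9 goes from triple to double, and N6-N4 is drawn double on both sides. Signs aside, the labelled atoms bear 0.13 e less charge at the transition state than at the reactant end of the path. Of every 100 steps computed alike whose labelled atoms bear over 0.10 e less charge, signs aside, at the transition state, acetonitrile in the conductor-like model lowers the barrier in 31, leaves it about the same in 36 and raises it in 33: this step is one of the 31 with the lower barrier; in SMD acetonitrile lowers this step's barrier.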